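A: Which of the two breaking bonds in this step gives way first?

B: Draw the step.

A: Here it is, as drawn: `CCC[C@:9]1(C)[CH2:1][N:3](C)[C:8]1=O>>CCC[C:9](C)=[CH2:1].C[N:3]=[C:8]=O`. As drawn, from left to right, this step is a [2+2] cycloreversion of a beta-lactam to an alkene and an isocyanate.

B: Read the structures for me. What has to go, and what sits on the ring?

A: The four-membered ring holds C9, C1, N3 and C8. C9-C8 breaks and C1-N3 breaks. C9 carries a methyl group and a propyl chain, C1 is a methylene, N3 carries a methyl group, and C8 is the carbonyl carbon.

B: So the alkene comes from C9 and C1, and the isocyanate from N3 and C8. C9-C1 rises to a double bond. N3-C8 rises to a double bond. Two carbon groups stand on C9 and two hydrogens on C1, so the two ends of the ring differ. Does the ring open in one stretch, or is there an intermediate on the way?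

A: The path has a single stage.

B: Then take the transition state. What are the lengths, starting from the reactant?

A: The reactant has a C9-C8 distance of 1.55 Å at the reactant end of the path and a C1-N3 distance of 1.46 Å. The saddle point shows C9-C8 at 1.91 Å and C1-N3 at 2.23 Å at the transition state.

B: Put it in bond orders. By bond order is meant the Wiberg bond order in the IAO basis, by charge the IAO charge, at B3LYP-D3(BJ)/def2-SVP. How far has each bond come?

A: The bond order of C9-C8 at the transition state, 0.42, is larger than that of C1-N3, 0.22. C9-C8 has covered 53% of the way to its product bond order at the transition state, and C1-N3 has covered 77% of the way to its product bond order.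

B: Back to the opening question, then. What is the sequence along the path?

A: Along the path C1-N3 changes before C9-C8.

B: And what moves in the imaginary mode?

A: The calculation has a single imaginary frequency of 633i cm-1, and of the stretching of the two breaking bonds in the imaginary mode, C9-C8 makes up 82%.

B: What charge does N3 carry at the two points?

A: The computed values are -0.18 e on N3 at the reactant end of the path and -0.42 e on N3 at the transition state.

B: Where does the saddle point lie between reactant and products?

A: The transition state is late.

B: How high is it, and where does the step end?

A: Energies are given in free energy (low modes after Grimme, 1 atm) at ωB97M-V/def2-TZVP//B3LYP-D3(BJ)/def2-SVP in the gas phase and a barrier is counted from the minimum at the reactant end of the path, unless something else is named. The climb comes out as a barrier of 55.6 kcal/mol at ωB97M-V/def2-TZVP//B3LYP-D3(BJ)/def2-SVP in the gas phase, in free energy (low modes after Grimme, 1 atm), above the minimum at the reactant end of the path. The step closes with a reaction energy of 7.0 kcal/mol at ωB97M-V/def2-TZVP//B3LYP-D3(BJ)/def2-SVP in the gas phase, in free energy (low modes after Grimme, 1 atm), between the minima at the two ends of the path.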